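The forecaster could see the structures of this step, the bonds that change, the level and the medium, and could see no number from the calculation. The reaction as drawn is `[CH2:5]=[CH2:1].C=N[CH:2](N)[C:6]#[C:9]C>>C=N[C:2](N)=[C:6]=[C:9](C)[CH2:1][CH3:5]`. Here partner A is `C=N[CH:2](N)[C:6]#[C:9]C`, which bears C2, H2, C6 and C9, and partner B is `[CH2:5]=[CH2:1]`, which bears C1 and C5. C2 bears H2, the amino group, the imine nitrogen and C6, and C9 bears the methyl group. Reading the two sides of the drawing, C2-H2 breaks, C5-H2 forms and C1-C9 forms. C2-C6 rises to a double bond, C9-C6 drops to a double bond and C1-C5 drops to a single bond. The reacting atoms C2, C6, C9, C1, C5 and H2 form a ring of six atoms at the transition state.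

The forecaster reasoned that partner B would be a weak enophile. It reasoned that the two nitrogen substituents on C2 should weaken C2-H2 and should ease the departure of the hydrogen. The barrier was therefore expected to come out somewhat under that of a bare hydrocarbon analogue. The forecaster pictured H2 between C2 and C5 and somewhat closer to C2. It assumed that bond making and bond breaking would be similarly advanced. The forecaster concluded that the transition state should be central.

In the calculation, the path runs in one stage. What follows is electronic energy at ωB97M-V/def2-TZVP on geometries from B3LYP-D3(BJ)/def2-SVP in the gas phase wherever nothing else is named, with each barrier counted from the separated molecules. The geometry level on its own yields a barrier in electronic energy above the separated molecules at B3LYP-D3(BJ)/def2-SVP in the gas phase that comes to 22.4 kcal/mol. That energy can be divided between the partners, and the cost of reshaping them comes into view: the electronic distortion energy of partner A at B3LYP-D3(BJ)/def2-SVP in the gas phase, 29.6 kcal/mol, is larger than that of partner B, 9.0 kcal/mol. Against these costs stands an electronic interaction energy of -16.2 kcal/mol between the two distorted partners at the transition state at B3LYP-D3(BJ)/def2-SVP in the gas phase. The 29.6 kcal/mol of electronic energy to distort partner A, the 9.0 kcal/mol of electronic energy to distort partner B and the electronic interaction energy of -16.2 kcal/mol between them add up to the barrier of 22.4 kcal/mol in electronic energy above the separated molecules at B3LYP-D3(BJ)/def2-SVP in the gas phase. The reference figure for the step is a barrier in electronic energy above the separated molecules at ωB97M-V/def2-TZVP//B3LYP-D3(BJ)/def2-SVP in the gas phase that comes to 31.1 kcal/mol. The blind forecast of 33.0 kcal/mol for the barrier in electronic energy above the separated molecules at ωB97M-V/def2-TZVP//B3LYP-D3(BJ)/def2-SVP in the gas phase lies 1.9 kcal/mol over the calculated value and counts as a hit.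

The next question is the geometry of the saddle point, starting with the departing hydrogen. The path begins with C2-H2 measuring 1.10 Å at the reactant end of the path, and the saddle point has C2-H2 measuring 1.30 Å at the transition state. The forecast of 1.33 Å for C2-H2 is 0.03 Å longer than the calculated value and counts as a hit. On the receiving side, the path ends with C5-H2 measuring 1.10 Å at the product end of the path, and the optimised structure at the saddle point has C5-H2 measuring 1.46 Å at the transition state. The forecast of 1.46 Å for C5-H2 is exactly the calculated value and counts as a hit. The new carbon-carbon bond shows C1-C9 measuring 2.19 Å, and the path ends with C1-C9 measuring 1.52 Å at the product end of the path.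

Lengths leave open how far each bond has changed, and bond orders address that question. By bond order is meant the Wiberg bond order in the IAO basis, by charge the IAO charge, at B3LYP-D3(BJ)/def2-SVP. The two forming bonds compare directly: the bond order of C5-H2 at the transition state, 0.38, and that of C1-C9, 0.35, are about the same. The breaking bond shows a C2-H2 bond order of 0.51 at the transition state. The three carbon-carbon bonds whose order changes show a C2-C6 bond order of 1.22, a C9-C6 bond order of 2.44 and a C1-C5 bond order of 1.51. Between the partners, partner A has given up 0.06 e of charge at the transition state, and partner B has taken up 0.06 e of charge at the transition state.

On the scale of the product bond orders, C5-H2 has covered 39% of the way to its product bond order at the transition state, and C1-C9 has covered 35% of the way to its product bond order. For the breaking bond, C2-H2 has covered 43% of the way to its product bond order. The step has a synchronicity of 0.94 at the transition state. The three forming and breaking bonds have made 39% of their change in bond order on average at the transition state. On the look of the saddle point, the blind forecast that the transition state would be central does not hold: this is an early transition state.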